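Question: For the step `CCOc1cccc([C:4]#[N+:3][S-:2])c1.Cl[C:8]#[CH:7]>>CCOc1cccc(-[c:4]2[n:3][s:2][c:8](Cl)[cH:7]2)c1`, which bonds change at the reacting atoms, and how high is the barrier?

Answer: Two bonds have to be made, C4-C7 and S2-C8, and no bond has to be broken outright. C4-N3 and C7-C8 are triple bonds as drawn in the reactants, and in the product neither of them is a triple bond any more.

Start from `CCOc1cccc([C:4]#[N+:3][S-:2])c1`. Its six-membered carbon ring carries an ethoxy group and, in the meta position to it, a chain of three atoms. C4 stands on the ring and is joined by a triple bond to N3, which bears a formal positive charge, and N3 is joined to S2, which bears a formal negative charge. The two ends of that chain are C4 and S2, and these are the atoms that take up the new bonds.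

The other partner, `[CH:7]#[C:8]Cl`, is a two-carbon alkyne: C7 carries the hydrogen and C8 carries the chlorine. The drawn product settles how the ends pair up: C4 is joined to C7, the carbon with hydrogen, and S2 is joined to C8, the carbon with chlorine. The opposite pairing gives a different isomer, and that isomer is not the step at hand.

The result is `CCOc1cccc(-[c:4]2[cH:7][c:8](Cl)[s:2][n:3]2)c1`, which holds a five-membered ring with nitrogen and sulfur as neighbours. Going round that ring from the carbon that bears the aryl ring, the atoms are C4, N3, S2, C8 and C7. C7 keeps its hydrogen and lies between the two substituted carbons, and the chlorine stands on C8, next to sulfur. The formal charges on N3 and S2 are gone in the drawn product. Every atom of both reactants ends up in the product: no hydrogen moves and no chlorine leaves. What remains is the height of the barrier, and that takes a calculation.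

Each number in a solvent rests on single points at the gas-phase geometries, in electronic energy at B3LYP-D3(BJ)/def2-SVP, and is set against the gas phase; the barrier is counted from the complex of the two partners; up to 0.5 kcal/mol counts as about the same. The calculation gives this step a barrier of 15.3 kcal/mol in the gas phase. For acetonitrile, the conductor-like model raises the barrier by 0.7 kcal/mol; SMD raises it by 0.3 kcal/mol: the second counts as about the same as in the gas phase. For toluene, the conductor-like model raises the barrier by 0.3 kcal/mol; SMD raises it by 0.3 kcal/mol: both count as about the same as in the gas phase. In the conductor-like model the barrier comes out about the same in acetonitrile and in toluene: 0.4 kcal/mol apart. By charge is meant the IAO charge. The labelled atoms are, as drawn, C4, N3 and S2 of the chain on the aryl ring and C7 and C8 of the alkyne; C4-C7 and S2-C8 form at them, and C4-N3 and C7-C8 change from triple bonds to ring bonds. Signs aside, the labelled atoms bear about as much charge at the transition state as at the reactant end of the path. Of every 100 steps computed alike whose labelled atoms bear about as much charge, signs aside, at the transition state, acetonitrile in the conductor-like model lowers the barrier in 46, leaves it about the same in 36 and raises it in 18: this step is one of the 18 with the higher barrier; in SMD acetonitrile leaves this step's barrier about the same.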